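How high is the barrier of this step, when the same saddle point seems to be quoted with several different numbers?

Let us begin with what sits on the reacting atoms in `C[C:6]([CH:2]=[CH2:8])=[CH2:3].O=C[C:1]#[C:4]c1ccccc1>>C[C:6]1=[CH:2][CH2:8][C:1](C=O)=[C:4](c2ccccc2)[CH2:3]1`. In the first molecule, C6 carries a methyl group and is joined to C2 and C3, while C8 and C3 are the two methylene ends. In the second, C1 bears the aldehyde group and C4 bears the phenyl group, and these two carbons are the ends of the alkyne. Two bonds form, C8-C1 and C3-C4, and the ring of the product has six atoms. As drawn, C2-C6 rises to a double bond, while C8-C2 and C6-C3 drop to single bonds and C1-C4 drops from a triple to a double bond.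

As drawn, from left to right, this step is a Diels-Alder reaction with an alkyne as the dienophile. Turning an acyl group about its bond to the alkyne carbon can give more than one saddle point, and only one of them is given here, so its barrier is not shown to be the lowest; a check of eight reactions of amide, aldehyde, trifluoromethyl ketone and diester alkynes (b3lyp-d3bj with def2-svp, up to five starts each) found two to four, the two lowest about the same in height on six, close on two.

Before any calculation, what could be said from the structures alone? From the structures one would expect a plain diene and an unactivated alkyne to sit high. The forecaster reasoned that the aldehyde on C1 and the methyl on C6 should trim this considerably. It reasoned that the linear alkyne must bend, which should cost a little against an alkene. The forecaster argued that trading two pi bonds for two sigma bonds should be strongly exothermic. It expected the conjugated enal and the styrene-like unit of the product to add stabilization.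

Now we need a convention, because a barrier is a number only once we agree on how to count it. The setting, unless another is named: electronic energy, ωB97M-V/def2-TZVP//B3LYP-D3(BJ)/def2-SVP, the gas phase, with a barrier measured from the separated molecules. On that footing the saddle point stands at a barrier that comes to 20.4 kcal/mol above the separated molecules, in electronic energy at ωB97M-V/def2-TZVP//B3LYP-D3(BJ)/def2-SVP in the gas phase. The blind forecast of 18.0 kcal/mol for the barrier in electronic energy above the separated molecules at ωB97M-V/def2-TZVP//B3LYP-D3(BJ)/def2-SVP in the gas phase proved 2.4 kcal/mol too low.

Keep the structure fixed and change only the kind of energy. The first correction brings a barrier that comes to 21.2 kcal/mol above the separated molecules, in electronic energy with zero-point energy at ωB97M-V/def2-TZVP//B3LYP-D3(BJ)/def2-SVP in the gas phase. Next in line is a barrier that comes to 20.8 kcal/mol above the separated molecules, in enthalpy at ωB97M-V/def2-TZVP//B3LYP-D3(BJ)/def2-SVP in the gas phase. The step to free energy gives a barrier that comes to 33.9 kcal/mol above the separated molecules, in free energy (harmonic, 1 atm) at ωB97M-V/def2-TZVP//B3LYP-D3(BJ)/def2-SVP in the gas phase. A change of standard state brings a barrier that comes to 32.0 kcal/mol above the separated molecules, in free energy (harmonic, 1 M) at ωB97M-V/def2-TZVP//B3LYP-D3(BJ)/def2-SVP in the gas phase.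

There is one further refinement to understand. The treatment of low modes after Grimme places each vibration's entropy between that of a harmonic oscillator and that of a free rotor, closer to the rotor the softer the vibration, while zero-point energy and enthalpy stay harmonic. With that treatment the count comes to a barrier that comes to 34.7 kcal/mol above the separated molecules, in free energy (low modes after Grimme, 1 atm) at ωB97M-V/def2-TZVP//B3LYP-D3(BJ)/def2-SVP in the gas phase. The other standard state then gives a barrier that comes to 32.8 kcal/mol above the separated molecules, in free energy (low modes after Grimme, 1 M) at ωB97M-V/def2-TZVP//B3LYP-D3(BJ)/def2-SVP in the gas phase.

From where, though, should we count? Counted from the complex of the two partners the barrier in electronic energy at B3LYP-D3(BJ)/def2-SVP in the gas phase is 3.1 kcal/mol higher than counted from the separated molecules. One caution: in a basis of this size each partner borrows the other's basis functions once the two are close, which lowers the complex and the transition state by a few kcal/mol against the separated molecules (basis-set superposition). Let us return now to the level of the barriers we began with. The count from the complex gives a barrier that comes to 22.6 kcal/mol above the complex of the two partners, in electronic energy at ωB97M-V/def2-TZVP//B3LYP-D3(BJ)/def2-SVP in the gas phase. The same starting point, with low modes treated as above, yields a barrier that comes to 24.7 kcal/mol above the complex of the two partners, in free energy (low modes after Grimme, 1 M) at ωB97M-V/def2-TZVP//B3LYP-D3(BJ)/def2-SVP in the gas phase.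

Where does the step lead?

The path ends with a reaction energy of -63.9 kcal/mol between the minima at the two ends of the path, in electronic energy at ωB97M-V/def2-TZVP//B3LYP-D3(BJ)/def2-SVP in the gas phase.

The geometry level shows a reaction energy of -63.9 kcal/mol between the minima at the two ends of the path, in electronic energy at B3LYP-D3(BJ)/def2-SVP in the gas phase.

The free molecules show a reaction energy of -66.1 kcal/mol between the separate, relaxed molecules of the two sides, in electronic energy at ωB97M-V/def2-TZVP//B3LYP-D3(BJ)/def2-SVP in the gas phase.

The blind forecast of -52.0 kcal/mol for the reaction energy in electronic energy between the separate, relaxed molecules of the two sides at ωB97M-V/def2-TZVP//B3LYP-D3(BJ)/def2-SVP in the gas phase proved 14.1 kcal/mol too high.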